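The cyano member: `C[C:1]1=[CH:7][CH2:5][S:6](=O)(=O)[CH2:4][CH:9]=[C:8]1C#N>>C/[C:1]([CH:7]=[CH2:5])=[C:8](\C#N)[CH:9]=[CH2:4].O=[S:6]=O`. The 2-pyridyl member: `C[C:1]1=[CH:7][CH2:5][S:6](=O)(=O)[CH2:4][CH:9]=[C:8]1c1ccccn1>>C/[C:1]([CH:7]=[CH2:5])=[C:8](\c1ccccn1)[CH:9]=[CH2:4].O=[S:6]=O`.

Each of the two reactions drawn here, read from left to right, is a cheletropic loss of sulfur dioxide from a 2,7-dihydrothiepine 1,1-dioxide to a hexa-1,3,5-triene whose middle double bond is cis along the chain.

Same in both: a seven-membered ring of six carbons and one sulfur, S6, which carries two oxo oxygens and sits between the methylene carbons C4 and C5. Going round from C5, the ring runs through C7, C1, C8, C9 and C4; its double bonds are C7-C1 and C8-C9, and C1 carries a methyl group. In both reactions C5-S6 and C4-S6 break, and the sulfur leaves with its two oxygens as sulfur dioxide. No new bond forms between atoms that were unbonded. C5-C7, C1-C8 and C9-C4 each rise to a double bond, while C7-C1 and C8-C9 each drop to a single bond. The other product is an open triene whose six-carbon chain runs through C5, C7, C1, C8, C9 and C4, with the methyl group still on C1.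

The one group that differs stands on C8. The cyano member has a cyano group there, bonded through its carbon; the 2-pyridyl member has a 2-pyridyl ring, bonded through the ring carbon next to the nitrogen. C8 belongs to neither breaking bond. It is an end of C1-C8 and of C8-C9, two bonds from C4 by way of C9 and three bonds from S6. The group stays on C8 in the triene.

The level and the medium stay the same throughout: B3LYP-D3(BJ)/def2-SVP, in the gas phase; a barrier means, for both members, the height above the reactant at its lowest located minimum; no structure is optimised anew for the other kind of energy: geometries and harmonic frequencies are those of B3LYP-D3(BJ)/def2-SVP; a gap is called only where it is larger than 1.0 kcal/mol; to get the zero-point-corrected energy, the harmonic vibrations' zero-point energy is added to the electronic energy.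

The cyano member's barrier stands at 21.3 kcal/mol and the 2-pyridyl member's at 23.4 kcal/mol in electronic energy: the two lie 2.1 kcal/mol apart, and the cyano member has the lower barrier.

In the zero-point-corrected energy, the cyano member has a barrier of 18.3 kcal/mol and the 2-pyridyl member one of 20.4 kcal/mol; between the two lies a gap of 2.1 kcal/mol, the cyano member being the lower.

The change from electronic energy to the zero-point-corrected energy moves the cyano member's barrier by -3.0 kcal/mol and the 2-pyridyl member's by -3.0 kcal/mol: taken as the 2-pyridyl member's barrier less the cyano member's, the gap is +2.1 kcal/mol before the change and after, the same to the tenth.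

Over 128 counted pairs, made of 92 reactions of this class, a barrier's move has a median size of 2.8 kcal/mol, a gap's move one of 0.1 kcal/mol, and eight of ten gaps move by no more than 0.2 kcal/mol; of the 67 pairs whose gap is called in electronic energy, the order in the zero-point-corrected energy is the same in 62, the reverse in none and too close to call in 5; this pair is one of those counted.

Turning to a further pair of the class, the gap in electronic energy stands for the gap in the zero-point-corrected energy, give or take 0.2 kcal/mol in eight cases of ten; the barriers themselves move at least twice as far: 2.8 kcal/mol in the median against 0.1 kcal/mol; none of these numbers says how accurate the harmonic treatment is.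

This pair's own move of the gap, 0.0 kcal/mol, lies within the 0.2 kcal/mol that covers eight cases of ten; the order of the two holds, with the cyano member the lower in electronic energy as in the zero-point-corrected energy.

How often such an estimate holds was counted on some computed cases of the class; for further cases it may hold less often.

Outside that comparison, on the same geometries, the more reliable ωB97M-V/def2-TZVP gives electronic barriers of 37.7 kcal/mol for the cyano member and 40.4 kcal/mol for the 2-pyridyl member.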